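The propyl member: `CCC[C:5]1=[C:1](C(F)(F)F)[C@H:3]2CC[C@@H:7]1[C:4]2=[O:9]>>CCC[C:5]1=[CH:7]CC[CH:3]=[C:1]1C(F)(F)F.[C-:4]#[O+:9]`

The ethoxycarbonyl member: `CCOC(=O)[C:5]1=[C:1](C(F)(F)F)[C@H:3]2CC[C@@H:7]1[C:4]2=[O:9]>>CCOC(=O)[C:5]1=[CH:7]CC[CH:3]=[C:1]1C(F)(F)F.[C-:4]#[O+:9]`

Each of the two reactions drawn here, read from left to right, is a cheletropic loss of carbon monoxide from a cyclic ketone to a diene.

One change separates the two structures: the group on C5 is a plain propyl chain in the propyl member and an ethyl ester, attached through its carbonyl carbon, in the ethoxycarbonyl member. Everything else in the drawings is identical, including the trifluoromethyl group on C1.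

Now the skeleton, for my own reference. Each reactant is a bicyclic ketone: a six-membered carbon ring spanned by a one-carbon carbonyl bridge. The bridge carbon C4 carries O9 and is bonded to both bridgeheads, C3 and C7. C3 is attached to C1, C7 is attached to C5, and C1 and C5 are joined by the ring's drawn double bond. Two methylene groups link the bridgeheads along the other side of the ring.

The bond changes are the same in both reactions. C3-C4 and C7-C4 break, which releases the bridge. C3-C1 rises to a double bond, C5-C7 rises to a double bond, C4-O9 rises to a triple bond, and C1-C5 drops to a single bond.

Position of the varied group: C5 has neither of the two breaking bonds, but it is directly bonded to C7, a bridgehead that gives up its bond to C4. C5 is also an end of two bonds whose drawn order changes.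

Two products leave each reaction: carbon monoxide, made up of C4 and O9, and a six-membered ring diene with the trifluoromethyl group on C1 and the varied group on C5.

The numbers compared are barriers at B3LYP-D3(BJ)/def2-SVP in the gas phase; the two barriers have the same kind of zero: the reactant at its lowest located minimum; each structure is optimised at B3LYP-D3(BJ)/def2-SVP, and the harmonic frequencies are computed on it at the same level; at 1.0 kcal/mol or less a gap counts as too close to call; for the free energies every molecule counts as an ideal gas at 1 atm and 298.15 K.

In electronic energy one finds a barrier of 35.7 kcal/mol for the propyl member and of 32.0 kcal/mol for the ethoxycarbonyl member: the two lie 3.7 kcal/mol apart, and the ethoxycarbonyl member has the lower barrier.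

The propyl member comes to a barrier of 32.9 kcal/mol in free energy, the ethoxycarbonyl member to one of 29.5 kcal/mol; the gap is 3.4 kcal/mol, and the lower barrier is the ethoxycarbonyl member's.

With the change of the kind of energy the propyl member's barrier moves by -2.8 kcal/mol and the ethoxycarbonyl member's by -2.5 kcal/mol; the gap between the two, counted as the ethoxycarbonyl member's barrier less the propyl member's, changes from -3.7 kcal/mol to -3.4 kcal/mol, by 0.3 kcal/mol.

With 320 pairs of 264 reactions of this class counted, by size, the median move is 3.0 kcal/mol for a barrier and 0.3 kcal/mol for a gap, and eight gaps of ten move by 0.8 kcal/mol or less; counted over the 131 pairs whose gap is called in electronic energy: the same order in free energy in 111, the other order in none, too close to call in 20; the count takes in this pair too.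

As for a further pair of this class, the gap in free energy is estimated as the gap in electronic energy, plus or minus 0.8 kcal/mol in eight cases of ten; the barriers themselves move at least twice as far: 3.0 kcal/mol in the median against 0.3 kcal/mol; the 0.8 kcal/mol comes from the spread of the gaps' moves and says nothing of the error of the harmonic treatment.

This pair's own move of the gap, 0.3 kcal/mol, lies within the 0.8 kcal/mol that covers eight cases of ten; the ethoxycarbonyl member has the lower barrier in electronic energy and in free energy alike: the order holds.

How often such an estimate holds was counted on some computed cases of the class; for further cases it may hold less often.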